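The 3,5-difluorophenyl member is `C[CH:6]=[C:5]=O.Fc1cc(F)cc([CH:1]=[O:3])c1>>C[C@H:6]1[C:5](=O)[O:3][C@@H:1]1c1cc(F)cc(F)c1`, and the difluoromethyl member is `C[CH:6]=[C:5]=O.FC(F)[CH:1]=[O:3]>>C[C@@H:6]1[C:5](=O)[O:3][C@H:1]1C(F)F`. Taken from left to right as drawn, the one reaction is a [2+2] cycloaddition of a ketene with a carbonyl compound to a beta-lactone and so is the other.

Both reactions share one partner on the left-hand side, the ketene `C[CH:6]=[C:5]=O`, with a methyl group on C6 and with C5 as its central carbon. The other partner in each is an aldehyde with C1 double-bonded to O3: `Fc1cc(F)cc([CH:1]=[O:3])c1` in the 3,5-difluorophenyl member and `FC(F)[CH:1]=[O:3]` in the difluoromethyl member. The right-hand side is a single molecule in each, the beta-lactone `C[C@H:6]1[C:5](=O)[O:3][C@@H:1]1c1cc(F)cc(F)c1` in the 3,5-difluorophenyl member and `C[C@@H:6]1[C:5](=O)[O:3][C@H:1]1C(F)F` in the difluoromethyl member. Two new bonds stand there in both: C6-C1 forms and C5-O3 forms. They close a four-membered ring of C1, C6, C5 and O3. C6-C5 drops to a single bond. C1-O3 drops to a single bond. The one group changed is the substituent on C1. In the 3,5-difluorophenyl member it is the 3,5-difluorophenyl group, attached through a carbon of its benzene ring, with the two fluorines meta to that carbon. In the difluoromethyl member it is the difluoromethyl group, whose carbon carries both fluorines and a hydrogen. On both sides the group sits directly on C1, an atom whose bonds change: on the left-hand side C1 is the carbonyl carbon, and on the right-hand side it is a ring atom bonded to C6 and O3.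

Either member's reaction energy is a difference between the separate, relaxed molecules of the two sides: right-hand side less left-hand side; gas phase and electronic energy are common to the four reaction energies; a difference of 1.0 kcal/mol or less is too close to call; above that, the lower reaction energy is the more negative or less positive one; reactants and products keep the structures optimised at B3LYP-D3(BJ)/def2-SVP, at whichever level their energy is computed. For the reaction energy at M06-2X/def2-TZVP the calculation returns -30.4 kcal/mol for the 3,5-difluorophenyl member and -38.5 kcal/mol for the difluoromethyl member, so that the difluoromethyl member lies 8.1 kcal/mol lower. The 3,5-difluorophenyl member's reaction energy at ωB97M-V/def2-TZVP amounts to -32.4 kcal/mol, the difluoromethyl member's to -39.7 kcal/mol; the difluoromethyl member's reaction energy is the lower of the two, by 7.3 kcal/mol. Subtracting the 3,5-difluorophenyl member's reaction energy from the difluoromethyl member's gives the energy of a formal exchange: the difluoromethyl member's reaction forwards, the 3,5-difluorophenyl member's backwards. Between M06-2X/def2-TZVP and ωB97M-V/def2-TZVP the shifts in reaction energy are -2.0 kcal/mol for the 3,5-difluorophenyl member, -1.2 kcal/mol for the difluoromethyl member; the difference between the two changes by 0.8 kcal/mol, from -8.1 kcal/mol to -7.3 kcal/mol. From 357 reactions of this class 461 pairs were formed and counted: the median shift of a reaction energy is 1.6 kcal/mol in size, the median change of a difference 0.3 kcal/mol; eight in ten differences change by 0.5 kcal/mol or less; of 388 pairs with a lower member at M06-2X/def2-TZVP, that member is still the lower at ωB97M-V/def2-TZVP in 384, the other one in none, and the call is too close in 4; this pair was itself counted. For a pair of the class that was not counted, the difference at M06-2X/def2-TZVP serves as the estimate at ωB97M-V/def2-TZVP, to within 0.5 kcal/mol eight times out of ten; the lower member stays the lower in 384 of 388 pairs that can be ranked; single reaction energies are shifted at least twice as much, 1.6 kcal/mol against 0.3 kcal/mol in the median; the 0.5 kcal/mol reflects how the differences scatter, not how accurate either level is. This pair: a change of 0.8 kcal/mol in the difference, outside the 0.5 kcal/mol that covers eight pairs in ten; the ranking is the same both times: the difluoromethyl member lies lower at M06-2X/def2-TZVP and at ωB97M-V/def2-TZVP.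

How often such an estimate holds was counted on some computed cases of the class; for further cases it may hold less often.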